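`COc1ccc([C:5](=O)[O:6]/[CH:3]=[CH:1]\[C:7](C)=[O:2])cc1>>COc1ccc([C:5](=O)[O:2]/[C:7](C)=[CH:1]\[CH:3]=[O:6])cc1`

`C[C:7](=[O:2])/[CH:1]=[CH:3]\[O:6][CH:5]=O>>C/[C:7]([O:2][CH:5]=O)=[CH:1]/[CH:3]=[O:6]`

As drawn, from left to right, either reaction is a 1,5-shift of an acyl group between the two oxygens of an enol ester of a 1,3-dicarbonyl compound.

The single change between the two structures is the group on C5: the 4-methoxyphenyl member has a 4-methoxyphenyl ring there, and the hydrogen member has a hydrogen atom. In the 4-methoxyphenyl member, the methoxy group stands para to the ring carbon attached to C5. The rest of each reactant is the same open chain. C7 carries a methyl group and is double-bonded to O2, which makes that end a methyl ketone. C7 is joined to C1, C1 is double-bonded to C3, and C3 carries O6. O6 is the ester oxygen, linked to the acyl carbon C5, and C5 also has its own carbonyl oxygen.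

In both members, O2-C5 forms and O6-C5 breaks. The varied group therefore sits directly on the atom where both of these bonds change. Along the chain, O2-C7 drops to a single bond, C7-C1 rises to a double bond, C1-C3 drops to a single bond, and C3-O6 rises to a double bond. Each product is again an enol ester, now with the acyl group on O2. Its C7 still has the methyl group, and its C3 and O6 make up an aldehyde end.

The barriers are given at B3LYP-D3(BJ)/def2-SVP, in the gas phase, all of them; one set of geometries, from B3LYP-D3(BJ)/def2-SVP, serves both kinds of energy, and the harmonic frequencies come from there too; two barriers that lie 1.0 kcal/mol or less apart count as too close to call; both members' barriers are counted from the reactant at its lowest located minimum; 298.15 K and 1 atm, ideal gas, are the conditions of the free energies.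

In electronic energy the calculation gives 20.4 kcal/mol for the 4-methoxyphenyl member and 14.5 kcal/mol for the hydrogen member: the two lie 5.9 kcal/mol apart, and the hydrogen member has the lower barrier.

In free energy the barrier is 20.5 kcal/mol for the 4-methoxyphenyl member and 15.0 kcal/mol for the hydrogen member; between the two lies a gap of 5.5 kcal/mol, the hydrogen member being the lower.

With the change of the kind of energy the 4-methoxyphenyl member's barrier moves by +0.1 kcal/mol and the hydrogen member's by +0.5 kcal/mol; the gap, the hydrogen member's barrier less the 4-methoxyphenyl member's, goes from -5.9 kcal/mol to -5.5 kcal/mol: a move of 0.4 kcal/mol.

Taking the counted pairs of the class together, 311 pairs of 235 reactions, a single barrier moves by a median of 0.6 kcal/mol, the gap of a pair by a median of 0.4 kcal/mol, signs left aside; eight of ten gaps stay within 0.7 kcal/mol; of the 175 pairs whose gap is called in electronic energy, the order in free energy is the same in 148, the reverse in none and too close to call in 27; this pair is one of those counted.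

With a further pair of the class in view, what the gap is in electronic energy serves as the estimate in free energy, and eight of ten stay within 0.7 kcal/mol of that; a single barrier moves further, though by less than twice as much: 0.6 kcal/mol in the median against 0.4 kcal/mol; what is counted is what the change of the kind of energy does to a pair's gap, not the error of the harmonic treatment.

This pair's gap moves by 0.4 kcal/mol, within the allowance of 0.7 kcal/mol; the order of the two holds, with the hydrogen member the lower in electronic energy as in free energy.

How often such an estimate holds was counted on some computed cases of the class; for further cases it may hold less often.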